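`C[n:6]1[n:3][n:2][c:5](-c2ccc(C3OCCO3)cc2)[n:7]1`

The bonds in question are C5-N2 and N6-N3 in `C[n:6]1[n:3][n:2][c:5](-c2ccc(C3OCCO3)cc2)[n:7]1>>C[N-:6][N+:7]#[C:5]c1ccc(C2OCCO2)cc1.[N:3]#[N:2]`: as drawn, both break, and no new bond is made between atoms that were apart.

On the left is a five-membered ring. N6 carries the methyl group, C5 carries the benzene ring with its dioxolane, and N3 and N2 link N6 to C5. Cutting the two bonds lets N3 and N2 leave as one small molecule, `N#N`, drawn with a triple bond. What stays behind is `C[N-:6][N+:7]#[C:5]c1ccc(C2OCCO2)cc1`, an open chain with a triple bond drawn between C5 and N7, a positive charge on N7 and a negative charge on N6. The benzene ring and the dioxolane are drawn the same on both sides.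

As drawn, from left to right, this step is a loss of dinitrogen from a 2,5-disubstituted tetrazole to a nitrile imine.

The saddle point and the minima on both sides were optimised at B3LYP-D3(BJ)/def2-SVP, and the other two levels are single points on those same structures. A barrier quoted in a paper is a barrier at some level, and before I plan around one I want to see it at each level on offer. How high is the saddle point for pushing dinitrogen out of this ring? How far apart are the levels for this one saddle point? And what is the energy gap between the two sides?

What follows is electronic energy at B3LYP-D3(BJ)/def2-SVP in the gas phase wherever nothing else is named, with each barrier counted from the reactant at its lowest located minimum.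

In the calculation, the level with the same basis set and another functional comes next: going from B3LYP-D3(BJ)/def2-SVP to PBE0-D3(BJ)/def2-SVP//B3LYP-D3(BJ)/def2-SVP, in electronic energy in the gas phase, raises the barrier, counted from the reactant at its lowest located minimum, by 9.0 kcal/mol. Now the basis set changes as well: going from B3LYP-D3(BJ)/def2-SVP to PBE0-D3(BJ)/def2-TZVP//B3LYP-D3(BJ)/def2-SVP, in electronic energy in the gas phase, raises the barrier, counted from the reactant at its lowest located minimum, by 6.3 kcal/mol.

Now the barriers themselves, in the same order: with the saddle point and the minima on both sides kept as optimised at B3LYP-D3(BJ)/def2-SVP, the barrier in electronic energy above the reactant at its lowest located minimum in the gas phase comes to 44.0 kcal/mol at B3LYP-D3(BJ)/def2-SVP, 53.1 kcal/mol at PBE0-D3(BJ)/def2-SVP and 50.4 kcal/mol at PBE0-D3(BJ)/def2-TZVP.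

That leaves the two sides of the step, with the ring on one side and the open chain and dinitrogen on the other. The calculation arrives at a reaction energy in electronic energy between the separate, relaxed molecules of the two sides at B3LYP-D3(BJ)/def2-SVP in the gas phase that comes to 28.1 kcal/mol. Next in the same order stands a reaction energy in electronic energy between the separate, relaxed molecules of the two sides at PBE0-D3(BJ)/def2-SVP//B3LYP-D3(BJ)/def2-SVP in the gas phase that comes to 38.6 kcal/mol. The third entry is a reaction energy in electronic energy between the separate, relaxed molecules of the two sides at PBE0-D3(BJ)/def2-TZVP//B3LYP-D3(BJ)/def2-SVP in the gas phase that comes to 33.0 kcal/mol. Outside that comparison, ωB97M-V/def2-TZVP, which benchmarks usually find more accurate, gives this step a reaction energy of +28.5 kcal/mol on the same geometries. ωB97M-V/def2-TZVP also gives this step a barrier of 51.8 kcal/mol, though it may overshoot there.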